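`C[N:5]1[C:4](=[O:3])[C:1](=O)[C:8](Cl)=[C:7]1c1c(F)c(F)c(F)c(F)c1F>>C/[N:5]=[C:7](\c1c(F)c(F)c(F)c(F)c1F)[C:8](Cl)=[C:1]=O.[C-:4]#[O+:3]`

`C[N:5]1[C:4](=[O:3])[C:1](=O)[C:8](Cl)=[C:7]1c1cccc(C(F)(F)F)c1>>C/[N:5]=[C:7](\c1cccc(C(F)(F)F)c1)[C:8](Cl)=[C:1]=O.[C-:4]#[O+:3]`

Taken from left to right as drawn, each of the two reactions is a loss of carbon monoxide from a pyrrole-2,3-dione to an imidoylketene.

The pentafluorophenyl member and the 3-(trifluoromethyl)phenyl member share one five-membered ring, built from one nitrogen and four carbons, and they share carbon monoxide on the right-hand side. In each, the left-hand side is a single molecule. Its ring carries a methyl group on N5, a carbonyl at C4 with the oxygen O3, a second carbonyl at C1, a chlorine on C8 and an aryl group on C7, and C7 and C8 are joined by a double bond. The right-hand side of each holds two molecules: an open chain running N5, C7, C8, C1, and carbon monoxide, made up of C4 and O3.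

Two bonds of the ring are gone on the right-hand side: N5-C4 and C4-C1 break. C4-O3 rises to a triple bond. N5-C7 rises to a double bond. C1-C8 rises to a double bond, and C1 keeps its own carbonyl oxygen. C8-C7 drops to a single bond.

The one group that is changed is the aryl group on C7, which is pentafluorophenyl in the pentafluorophenyl member and 3-(trifluoromethyl)phenyl in the 3-(trifluoromethyl)phenyl member. On both sides of each reaction, this group is bonded directly to C7, an atom whose bonds change. Within the group, the trifluoromethyl substituent stands further off, at a meta position of the benzene ring.

Neither the kind of energy nor the medium changes: each number is an electronic reaction energy in the gas phase; a reaction energy is, for both members, the difference between the separate, relaxed molecules of the two sides, left-hand side subtracted from right-hand side; two reaction energies within 1.0 kcal/mol of each other are too close to call; otherwise the more negative one is named as the lower; the four numbers rest on the structures optimised at B3LYP-D3(BJ)/def2-SVP.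

The reaction energies at B3LYP-D3(BJ)/def2-SVP are 43.8 kcal/mol (the pentafluorophenyl member) and 46.2 kcal/mol (the 3-(trifluoromethyl)phenyl member); the pentafluorophenyl member's reaction energy is the lower of the two, by 2.4 kcal/mol.

The pentafluorophenyl member's reaction energy at B3LYP-D3(BJ)/def2-TZVP amounts to 35.1 kcal/mol, the 3-(trifluoromethyl)phenyl member's to 37.6 kcal/mol: a difference of 2.5 kcal/mol, and the pentafluorophenyl member lies lower.

On paper, the 3-(trifluoromethyl)phenyl member's reaction forwards and the pentafluorophenyl member's backwards add up to an exchange, whose energy is the 3-(trifluoromethyl)phenyl member's reaction energy less the pentafluorophenyl member's.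

As the level changes, the pentafluorophenyl member's reaction energy shifts by -8.7 kcal/mol, the 3-(trifluoromethyl)phenyl member's by -8.6 kcal/mol: the difference goes from +2.4 kcal/mol to +2.5 kcal/mol, a change of 0.1 kcal/mol.

For this class the count runs over 252 pairs, which draw on 158 reactions: a pair's difference changes by a median of 0.3 kcal/mol, against 9.0 kcal/mol for a reaction energy alone, both as sizes; in eight pairs out of ten the change is 0.6 kcal/mol or less; ranking is possible at B3LYP-D3(BJ)/def2-SVP for 196 pairs: at B3LYP-D3(BJ)/def2-TZVP the ranking comes out the same in 187, opposite in none, too close to call in 9; the pairs counted for the class include this pair.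

For a pair of the class that was not counted, estimate the difference at B3LYP-D3(BJ)/def2-TZVP by the one at B3LYP-D3(BJ)/def2-SVP; eight times out of ten the two lie within 0.6 kcal/mol; the ranking is kept in 187 of 196 ranked pairs; single reaction energies are shifted at least twice as much, 9.0 kcal/mol against 0.3 kcal/mol in the median; the 0.6 kcal/mol reflects how the differences scatter, not how accurate either level is.

Held against that rule, this pair's difference changes by 0.1 kcal/mol, within the rule's 0.6 kcal/mol; the ranking is the same both times: the pentafluorophenyl member lies lower at B3LYP-D3(BJ)/def2-SVP and at B3LYP-D3(BJ)/def2-TZVP.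

How often such an estimate holds was counted on some computed cases of the class; for further cases it may hold less often.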